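Student: How far does the barrier of this step differ from one level of theory to the next?

Tutor: Let us start with the drawing: `CC(C)(C)c1cccc[c:5]1-[c:4]1[n:1][o:3][c:7](=O)[o:6]1>>CC(C)(C)c1cccc[c:5]1[N:1]=[C:4]=[O:6].O=[C:7]=[O:3]`. On the left, a benzene ring carries a tert-butyl group on one carbon, and the neighbouring ring carbon, C5, is bonded to C4 of a second ring. That second ring holds five atoms: C4, N1, O3, C7 and O6. C4 stands between N1 and O6, N1 is bonded to O3, and C7 stands between the two oxygens O3 and O6 and carries a third oxygen as a carbonyl group. On the right, N1 is bonded to the benzene ring at C5, C4 stands between N1 and O6 in a chain of double bonds, and C7 has left with O3 as carbon dioxide.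

As drawn, from left to right, this step is a loss of carbon dioxide from a dioxazolone to an isocyanate (the Lossen type).

Now count what has to change. The C5-N1 bond forms, while C5-C4, N1-O3 and C7-O6 break. C4-O6 rises to a double bond. O3-C7 rises to a double bond as well. Carbon C5 thus exchanges its partner C4 for N1.

How high is the saddle point that connects the two sides, and what does the choice of level do to that number? The saddle point and the minima on both sides were optimised at B3LYP-D3(BJ)/def2-SVP, and each other level is a single point on those geometries. The level is B3LYP-D3(BJ)/def2-SVP in the gas phase and the energies are given in electronic energy, unless something else is named; a barrier is counted from the reactant at its lowest located minimum.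

Take the two single-point levels in turn, with the shift coming before the barrier. Set against B3LYP-D3(BJ)/def2-SVP, B3LYP/6-31G(d)//B3LYP-D3(BJ)/def2-SVP moves the barrier, counted from the reactant at its lowest located minimum, by 0.1 kcal/mol, which counts as about the same, both in electronic energy in the gas phase. And the other single-point level? Set against B3LYP-D3(BJ)/def2-SVP, M06-2X/6-311+G(d,p)//B3LYP-D3(BJ)/def2-SVP raises the barrier, counted from the reactant at its lowest located minimum, by 6.1 kcal/mol, both in electronic energy in the gas phase.

So what is the barrier itself in each case? With the saddle point and the minima on both sides kept as optimised at B3LYP-D3(BJ)/def2-SVP, the barrier in electronic energy above the reactant at its lowest located minimum in the gas phase comes to 36.2 kcal/mol at B3LYP-D3(BJ)/def2-SVP, 36.1 kcal/mol at B3LYP/6-31G(d) and 42.3 kcal/mol at M06-2X/6-311+G(d,p).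

Now the energy between the two sides of the drawing. The calculation arrives at a reaction energy in electronic energy between the separate, relaxed molecules of the two sides at B3LYP-D3(BJ)/def2-SVP in the gas phase that comes to -46.4 kcal/mol. Next comes a reaction energy in electronic energy between the separate, relaxed molecules of the two sides at B3LYP/6-31G(d)//B3LYP-D3(BJ)/def2-SVP in the gas phase that comes to -45.5 kcal/mol. The third entry is a reaction energy in electronic energy between the separate, relaxed molecules of the two sides at M06-2X/6-311+G(d,p)//B3LYP-D3(BJ)/def2-SVP in the gas phase that comes to -46.3 kcal/mol.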